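Take the step as drawn: `N#Cc1ccc([N:9]=[N+:5]=[N-:2])cc1.C/[CH:7]=[CH:3]\C=O>>C[C@H:7]1[N:2]=[N:5][N:9](c2ccc(C#N)cc2)[C@H:3]1C=O`. N9 carries a benzene ring, and that ring bears a cyano group para to N9. N2 is the terminal nitrogen of the azide, with no substituent on it. On the alkene, C3 carries the aldehyde group and C7 the methyl group, and the two groups are drawn cis across the double bond C3-C7. Two bonds form, N9-C3 and N2-C7, and the product holds a ring of five atoms.

The step drawn here, read from left to right, is a 1,3-dipolar cycloaddition of an azide to an alkene.

What barrier would you expect from these structures? The forecaster reasoned that the cyano group would drain electron density from the azide and nudge the barrier upward. It reasoned that the aldehyde group would pull the other way as a strong acceptor on the alkene. The forecaster thought that the methyl group and the cis geometry would add a small cost to the approach. And the overall energy change? The forecaster reasoned that trading one pi bond of the alkene and one of the azide for two sigma bonds would release energy. It reasoned that lost conjugation on both partners and the cis methyl and formyl groups in the product would offset part of that gain.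

Now for the numbers, starting with one convention: unless the sentence names something else, read every energy as electronic energy at ωB97M-V/def2-TZVP on geometries from B3LYP-D3(BJ)/def2-SVP in the gas phase and every barrier as measured from the separated molecules. The calculation gives an 18.7 kcal/mol barrier at ωB97M-V/def2-TZVP//B3LYP-D3(BJ)/def2-SVP in the gas phase, in electronic energy, above the separated molecules. On the height of that climb, the blind forecast of 21.0 kcal/mol for the barrier in electronic energy above the separated molecules at ωB97M-V/def2-TZVP//B3LYP-D3(BJ)/def2-SVP in the gas phase proved 2.3 kcal/mol too high.

This bare electronic energy is your starting point for everything else. Zero-point energy is the vibrational energy that a molecule keeps even at absolute zero. Count it in and you arrive at a 19.8 kcal/mol barrier at ωB97M-V/def2-TZVP//B3LYP-D3(BJ)/def2-SVP in the gas phase, in electronic energy with zero-point energy, above the separated molecules. What about enthalpy? Here you read a 19.2 kcal/mol barrier at ωB97M-V/def2-TZVP//B3LYP-D3(BJ)/def2-SVP in the gas phase, in enthalpy, above the separated molecules. Now take free energy, and you get a 32.6 kcal/mol barrier at ωB97M-V/def2-TZVP//B3LYP-D3(BJ)/def2-SVP in the gas phase, in free energy (harmonic, 1 atm), above the separated molecules. How do you treat the low modes? Handled after Grimme, they give a 33.6 kcal/mol barrier at ωB97M-V/def2-TZVP//B3LYP-D3(BJ)/def2-SVP in the gas phase, in free energy (low modes after Grimme, 1 atm), above the separated molecules. And the standard state? Take the harmonic treatment at the other standard state and you have a 30.7 kcal/mol barrier at ωB97M-V/def2-TZVP//B3LYP-D3(BJ)/def2-SVP in the gas phase, in free energy (harmonic, 1 M), above the separated molecules. The Grimme treatment at that standard state comes to a 31.7 kcal/mol barrier at ωB97M-V/def2-TZVP//B3LYP-D3(BJ)/def2-SVP in the gas phase, in free energy (low modes after Grimme, 1 M), above the separated molecules.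

Where does the step lead? The path ends with a -24.2 kcal/mol reaction energy at ωB97M-V/def2-TZVP//B3LYP-D3(BJ)/def2-SVP in the gas phase, in electronic energy, between the minima at the two ends of the path. The same path shows a -18.1 kcal/mol reaction energy at B3LYP-D3(BJ)/def2-SVP in the gas phase, in electronic energy, between the minima at the two ends of the path. The two sides show a -29.2 kcal/mol reaction energy at ωB97M-V/def2-TZVP//B3LYP-D3(BJ)/def2-SVP in the gas phase, in electronic energy, between the separate, relaxed molecules of the two sides. For the overall energy change, the blind forecast of -28.0 kcal/mol for the reaction energy in electronic energy between the separate, relaxed molecules of the two sides at ωB97M-V/def2-TZVP//B3LYP-D3(BJ)/def2-SVP in the gas phase proved 1.2 kcal/mol too high, which counts as a hit.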